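A dichlorophenyl ring and a triazole ring with a methylene group carrying an aryloxy ether sit on either side of the moving part. The molecule is drawn here: `c1cc[c:9]([Cl:8])[c:4]([c:1]1[Cl:3])-[n:7]1[c:6]([CH2:5]Oc2ccc(/C=C/c3cc(ccc3)C(O)=O)c(c2)Cl)c(C(C)C)n[n:2]1` The moving part is N7-C4, the bond that joins those rings. Around N7-C4, C6 bears a methylene carbon, N2 is bare, C1 bears a chlorine and C9 bears a chlorine. No bond forms or breaks: this is the passage of two linked aromatic rings through a common plane. Going through the plane brings C6 past C9 and N2 past C1. OrbMol v2 (a neural network potential) yielded energies and structures.

The forecaster began from the drawing and took the dichlorophenyl ring to stand almost square to the triazole at the start, with chlorine on both ortho positions and the methylene on C6 penalising any approach to coplanarity, while weak conjugation across N7-C4 could not compete. The difference between bare N2 and substituted C6, along with a weak contact from H5 or the ether oxygen, was thought to tilt the ring a little off square. The flat form was taken as the barrier, and its main clash was placed between Cl8 on C9 and the substituent on C6, akin to a chlorine meeting a methyl group in a crowded biaryl. Some relief was allowed, as the methylene could rotate H5 or the oxygen away and bend outward. On the other side, Cl3 faced N2, where little bulk stood but lone pair against chlorine still added repulsion. The forecaster reasoned that the triazole splayed its exocyclic bonds wider than a benzene ring does, bringing the barrier below that of a comparable crowded biphenyl, and that the ring angles at C4 and N7 would widen and the bond stretch at the transition state. The distant isopropyl group and stilbene acid tail were given almost no part.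

Counting starts at the starting minimum, with gas-phase electronic energy. The path from start to end crosses a saddle point 31.5 kcal/mol above the start. The path was traced from a single initial conformer. The end lies at 0.3 kcal/mol against the start, which counts as level. The potential mimics ωB97M-V in def2-TZVPD. Distances and angles along the path read as follows. At the outset the twist about N7-C4 is about 75°, at the top 6°, at the finish about 80°. The torsion angle C6-N7-C4-C1 measures 176° at the top. At the top, where C6 meets C9, H5···Cl8 is down to 2.39 Å. Where N2 passes C1, the nearest approach is N2···Cl3 at 2.71 Å. The angle N7-C4-C9 is 121° at the outset, 125° at the top and 121° at the finish. At the top N7-C4 comes to 1.44 Å; it is 1.41 Å at the outset and 1.42 Å at the finish. A turn in the opposite sense is equivalent in the drawing, as one ring is symmetric about the axis, and was not computed. Turning to the forecast, on the barrier the forecaster offered 19.0 kcal/mol, which is 12.5 kcal/mol too low. The forecast of 82° for the twist at the start was about 7° too wide.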